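I start from the drawn structure.

`CN(c1ccc(N2CCCCC2=O)cc1)[C:8](=O)[C@H:1]1[CH2:2][CH2:7][CH2:4][CH2:3][N:5]1[C:9](c1ccc(Cl)s1)=[O:6]`

Energies and geometries were computed with OrbMol v2, which is a neural network potential.

I walk in from the lactam ring at the far end. Its nitrogen sits on a benzene ring. Opposite that spot, the benzene ring carries a second nitrogen with a methyl group. This nitrogen belongs to an amide, and the amide carbon is C8. C8 is bonded to C1, and here I reach the saturated ring. I trace it as C1-C2, C2-C7, C7-C4, C4-C3, C3-N5, and N5 back to C1.

The motion is a piperidine ring passing out of its chair.

Two ring atoms carry groups. C1 holds C8. N5 holds C9, a carbonyl carbon with O6 and a chlorothiophene ring.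

The drawing leaves the shapes open, and I ask my questions. Where does C8 stand in the chair? What shape does the ring reach? Does N5 stay pyramidal or go flat along the way? Does the amide at N5-C9 stay flat? How much pucker does the ring keep at the top? What does the climb cost?

The chair is the one in which C8 on C1 is axial. The path starts from this chair, which need not be the lower one. A chair stands at the start and a twist-boat at the end.

The potential was built to copy ωB97M-V with def2-TZVPD.

Now I take the shape point by point. The angle sum at N5 is about 355° in the chair, 359° at the transition state and about 360° in the twist-boat. The twist about N5-C9 (zero when flat) measures about 10° in the transition structure. The total pucker of the ring reads 0.55 Å at the saddle, against 0.54 Å in the chair and 0.73 Å in the twist-boat.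

Energies are gas-phase electronic energy, counted from the first minimum.

The ring crosses a 7.3 kcal/mol barrier.

The path started from a single starting conformer.

Counted from the start, the final form is 3.6 kcal/mol higher. The twist-boat faces a barrier of 3.7 kcal/mol for the way back.

The other chair lies beyond this step and was left out.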